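`COC(C)(C)[C:2]#[CH:3].C[BH:7]C`

Look at the groups you have to work with, and start with the carbon-carbon triple bond of the left-hand molecule: C3 at its end carries one hydrogen, while C2 carries a carbon that bears two methyl groups and a methoxy group. The partner has boron B7 with two methyl groups and one hydrogen, H7. Here is the reaction as drawn: `COC(C)(C)[C:2]#[CH:3].C[BH:7]C>>COC(C)(C)/[CH:2]=[CH:3]/[B:7](C)C`. The step drawn here, read from left to right, is a hydroboration of an alkyne by a free monomeric borane, boron and hydrogen adding to one side over four centres.

What are the two molecules on the left? One is the ether `[CH:3]#[C:2]C(C)(C)OC`, an alkyne with its triple bond at the end of the chain; the other is the borane `C[BH:7]C`. What stands on the right? One molecule, `COC(C)(C)/[CH:2]=[CH:3]/[B:7](C)C`, an alkene that carries the boron at one end. Which bonds are new there? C3-B7 forms, and C2-H7 forms. Which bond is gone? B7-H7 breaks. C3-C2 is drawn triple on the left and double on the right. In the product, C3 bears B7 and its own hydrogen, and C2 bears the former H7 and the carbon with the methoxy group. The drawn double bond puts B7 and that carbon on opposite sides, with H7 and B7 on the same side.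

The two levels differ in how the energy is computed, not in the structures: the geometries are those of B3LYP-D3(BJ)/def2-SVP; a reaction energy is the difference between the separate, relaxed molecules of the two sides; electronic energies in the gas phase are used throughout. For this step the calculation gives a reaction energy of -55.2 kcal/mol at B3LYP-D3(BJ)/def2-SVP and of -50.7 kcal/mol at B3LYP-D3(BJ)/def2-TZVP: a shift of +4.5 kcal/mol. In this class, with 104 steps counted, the same change of level shifts the reaction energy by +4.4 kcal/mol in the median, by +4.0 kcal/mol to +5.3 kcal/mol in eight of ten; this step, one of those counted, lies inside that span. For a further step in this class, the class's rule gives that step's reaction energy at B3LYP-D3(BJ)/def2-TZVP as the one at B3LYP-D3(BJ)/def2-SVP plus 4.4 kcal/mol; 0.9 kcal/mol is the margin (how far that span reaches from its median); the margin tells how well the one level can stand in for the other in this class, not how accurate either is. This step by the rule: -55.2 kcal/mol plus 4.4 kcal/mol comes to -50.8 kcal/mol; the value computed at B3LYP-D3(BJ)/def2-TZVP is -50.7 kcal/mol; the difference, 0.1 kcal/mol, is inside the margin.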